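Which bonds change in the step `C[CH:3]=[C:7]=O.FC(F)C[CH:2]=[O:6]>>C[C@@H:3]1[C:7](=O)[O:6][C@H:2]1CC(F)F`, and how high is its barrier?

One partner is a ketene: C3 carries a methyl group and a hydrogen, a double bond joins C3 to C7, and a second double bond joins C7 to an oxygen that stays outside the bond changes. The other partner is an aldehyde: C2 carries a hydrogen and a methylene group, that methylene is bonded to a carbon bearing two fluorine atoms, and a double bond joins C2 to O6. No fluorine stands on C2 itself or on the methylene next to it.

The right-hand side is a four-membered lactone. Its ring runs from C3 to C7, from C7 to O6, from O6 to C2 and from C2 back to C3. C7 keeps its outer oxygen as the carbonyl group of the lactone, C3 keeps its methyl group, and C2 keeps its side chain, which is now a difluoroethyl group on the ring. The oxygen of the aldehyde ends up in the ring, and the oxygen of the ketene ends up outside it.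

Setting the two sides against each other gives the changes. Two bonds form: C3-C2 forms between the two carbon ends, and C7-O6 forms between the ketene carbon and the aldehyde oxygen. Of the double bonds, C3-C7 drops to a single bond and C2-O6 drops to a single bond. C3 and C2 each end up with four different groups, so the product has two stereocentres, and the drawing fixes the configuration at each.

Energies are electronic, at B3LYP-D3(BJ)/def2-SVP; the barrier is counted from the complex of the two partners; each number in a solvent rests on single points at the gas-phase geometries and is set against the gas phase; 0.5 kcal/mol or less counts as about the same. The calculation gives this step a barrier of 23.5 kcal/mol in the gas phase. With the conductor-like model, acetonitrile lowers the barrier by 0.1 kcal/mol; toluene leaves it unchanged to the tenth of a kcal/mol: both count as about the same as in the gas phase. With SMD, acetonitrile lowers the barrier by 0.4 kcal/mol; toluene lowers it by 0.2 kcal/mol: both count as about the same as in the gas phase. The conductor-like model and SMD lie within 0.5 kcal/mol of each other in the barrier, for each solvent. The charges are IAO charges. The labelled atoms are C3, the ketene carbon bearing the methyl group; C7, the ketene carbon bearing the outer oxygen; C2, the aldehyde carbon; and O6, the aldehyde oxygen; at them C3-C2 forms, C7-O6 forms, C3-C7 drops to a single bond and C2-O6 drops to a single bond. Signs aside, the labelled atoms bear about as much charge at the transition state as at the reactant end of the path. Of every 100 steps computed alike whose labelled atoms bear about as much charge, signs aside, at the transition state, acetonitrile in the conductor-like model lowers the barrier in 48, leaves it about the same in 35 and raises it in 17: this step is one of the 35 with about the same barrier; in SMD acetonitrile leaves this step's barrier about the same.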